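The question is which bonds are made and broken, and between which labelled atoms, in the step `CN(C)C(=O)[C:6]1=[CH:4][C@H:9]2[O:11][C:3](=O)[C@:1]1(C(F)(F)F)[CH:10]=[CH:5]2>>O=[C:3]=[O:11].CN(C)C(=O)[c:6]1[c:1](C(F)(F)F)[cH:10][cH:5][cH:9][cH:4]1`. The step drawn here, read from left to right, is a retro-Diels-Alder loss of carbon dioxide from the bicyclic adduct of a 2-pyrone and an alkyne. Two bonds have to break, C1-C3 and C9-O11, and no new bond joins atoms that were unbonded in the reactant. The reactant is a bicycle whose rings are all six-membered. Its bridgeheads are C1 and C9, and three bridges run between them: C3 with O11, C6 with C4, and C10 with C5. Both breaking bonds belong to the bridge of C3 and O11, one at each bridgehead. C3 is a carbonyl carbon, joined to C1 on one side and to the ring oxygen O11 on the other. On the product side, C3 departs with O11 and its carbonyl oxygen as carbon dioxide, the first of the two product molecules, and O11-C3 rises to a double bond. The second product is a benzene ring made up of C1, C6, C4, C9, C5 and C10. C1-C6, C1-C10, C5-C9 and C9-C4, drawn single in the reactant, gain double-bond character. C10-C5 and C6-C4, drawn double in the reactant, are ring bonds of the benzene ring. C1 bears the trifluoromethyl group, C6 bears the dimethylamide group on the adjacent ring carbon, and the bridgehead C9 bears a hydrogen. The two reaction energies told here are taken between the separate, relaxed molecules of the two sides, as the product side's energy less the reactant side's; the level is B3LYP-D3(BJ)/def2-SVP in the gas phase, for geometries and harmonic frequencies too; in this class one molecule becomes two; 298.15 K, every species an ideal gas at 1 atm. This step has an electronic reaction energy of -49.4 kcal/mol; in free energy it stands at -62.7 kcal/mol: a correction of -13.3 kcal/mol. -12.6 kcal/mol is the entropy term by itself: splitting one molecule into two trades vibration for translation and rotation; the rest of the correction, -0.7 kcal/mol, is zero-point energy and thermal enthalpy. Across all classes, over 8,144 computed steps in which one molecule becomes two (none larger than 24 non-hydrogen atoms), -15.1 kcal/mol is the median correction, and from -17.1 kcal/mol to -13.3 kcal/mol lie four in five; for a similar step of a class not counted here: take 15.1 kcal/mol off its electronic reaction energy; margin 2.0 kcal/mol. That margin comes from the steps counted, most of which lose a small molecule, and does not hold for every class: many steps that split a molecule take off about 18 kcal/mol. Narrowed to this class (367 counted steps) the median correction is -13.5 kcal/mol and four in five fall between -14.4 kcal/mol and -12.9 kcal/mol; this step lies inside that range. With the class known, take 13.5 kcal/mol off a further step's electronic reaction energy to get the one in free energy, with a margin of 0.9 kcal/mol, that range's farthest reach from its median; the two margins come from how far the corrections scatter; the error of the level itself is in neither. Worked on this step, the rule by the count of molecules gives -64.5 kcal/mol; computed: -62.7 kcal/mol; 1.8 kcal/mol apart, inside the count's margin of 2.0 kcal/mol. With the class's median instead, -49.4 kcal/mol less 13.5 kcal/mol makes -62.9 kcal/mol, 0.2 kcal/mol away from the computed -62.7 kcal/mol, inside the class's margin of 0.9 kcal/mol; on this step the class's rule is the closer of the two.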